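`C1CC1S[C:5]([O:9][CH2:8][CH:6]=[CH2:1])=[S:7]`

S7-C1 has to be made and O9-C8 has to be broken in the reaction `C1CC1S[C:5]([O:9][CH2:8][CH:6]=[CH2:1])=[S:7]>>C1CC1S[C:5](=[O:9])[S:7][CH2:1][CH:6]=[CH2:8]`. As drawn, from left to right, this step is a concerted [3,3] rearrangement of an O-allylic thiono compound to the S-allylic thiolo compound. In the reactant, C5 is a carbon bearing three heteroatoms: S7 by a double bond, O9 by a single bond, and an unlabelled sulfur by a single bond. That unlabelled sulfur carries a cyclopropyl group, a three-membered carbon ring attached through one of its ring carbons. O9 carries an allyl chain through C8, a methylene carbon; C8 is joined to C6, a methine carbon, and C6 is joined by a double bond to C1, the terminal methylene carbon. The chain has hydrogens as its sole substituents. Six atoms take part in the bond changes, S7, C5, O9, C8, C6 and C1, and at the saddle point they form a ring in the boat shape. Around C5, C5-O9 rises to a double bond and S7-C5 drops to a single bond. Along the chain, C8-C6 rises to a double bond and C6-C1 drops to a single bond. The product has S7 bonded to C5 and to C1, now a methylene carbon, and O9 bonded to C5 alone, as a carbonyl oxygen; C8 is the terminal methylene carbon of the new double bond. In this class one molecule passes through the saddle point; level, geometries and harmonic frequencies: B3LYP-D3(BJ)/def2-SVP; an ideal gas, 298.15 K, 1 atm; barriers count from the reactant at its lowest located minimum. The Gibbs free energy of activation is the electronic barrier plus the changes in zero-point energy and thermal enthalpy, plus the entropy term, which is minus the temperature times the change in entropy. This step has an electronic barrier of 25.7 kcal/mol; in free energy it stands at 24.8 kcal/mol: a correction of -0.9 kcal/mol. The class is counted over 236 steps: their median correction is -0.9 kcal/mol, and four in five of them fall between -1.6 kcal/mol and -0.1 kcal/mol; the step told here lies inside that range. For a further step of the class: its electronic barrier less 0.9 kcal/mol, margin 0.8 kcal/mol: enough in at least four of five counted steps. 25.7 kcal/mol less 0.9 kcal/mol leaves 24.8 kcal/mol; computed: 24.8 kcal/mol; the gap, 0.0 kcal/mol, lies inside the margin.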